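`COC(=O)[C@@H]1[C@@H]([N+](=O)[O-])[C@H:4]2[C:6](=O)[O:5][C@@H:2]1[CH:8]=[CH:3]2`

C4-C6 and C2-O5 are the two bonds that have to break in `COC(=O)[C@@H]1[C@@H]([N+](=O)[O-])[C@H:4]2[C:6](=O)[O:5][C@@H:2]1[CH:8]=[CH:3]2>>O=[C:6]=[O:5].COC(=O)[C@@H]1[C@@H]([N+](=O)[O-])[CH:4]=[CH:3][CH:8]=[CH:2]1`. No new bond forms between atoms that were apart. On the left, C2 and C4 are the bridgeheads of a bicycle: one bridge runs through O5 and C6, which carries the carbonyl oxygen, a second through the alkene carbons C8 and C3, and a third through the two ring carbons bearing the ester and nitro groups. C6 leaves with both of its oxygens as carbon dioxide. The six-membered ring stays behind: C4-C3 and C8-C2 each rise to a double bond, and C3-C8 drops to a single bond. O5-C6 rises to a double bond in the departing molecule. As drawn, from left to right, this step is a retro-Diels-Alder loss of carbon dioxide from the bicyclic adduct of a 2-pyrone and an alkene.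

Where does the energy of this step begin? The saddle point and the minima on both sides were optimised at B3LYP-D3(BJ)/def2-SVP in gas phase, and each other level named below is a single point on those geometries. The level here is B3LYP-D3(BJ)/def2-SVP in the gas phase and the kind of energy electronic energy, save where another is named; a barrier is measured from the reactant at its lowest located minimum. How high is the saddle point on this footing? The step carries a barrier of 32.3 kcal/mol above the reactant at its lowest located minimum, in electronic energy at B3LYP-D3(BJ)/def2-SVP in the gas phase.

What do the single points give for this same saddle point? Taken in the order of their names, they begin with a barrier of 32.5 kcal/mol above the reactant at its lowest located minimum, in electronic energy at B3LYP/def2-SVP//B3LYP-D3(BJ)/def2-SVP in the gas phase. The next single point brings a barrier of 35.9 kcal/mol above the reactant at its lowest located minimum, in electronic energy at PBE0-D3(BJ)/def2-TZVP//B3LYP-D3(BJ)/def2-SVP in the gas phase. Two further single points use one functional with two different basis sets. One of them brings a barrier of 36.8 kcal/mol above the reactant at its lowest located minimum, in electronic energy at ωB97X-D/6-311+G(d,p)//B3LYP-D3(BJ)/def2-SVP in the gas phase. The other brings a barrier of 37.5 kcal/mol above the reactant at its lowest located minimum, in electronic energy at ωB97X-D/def2-TZVP//B3LYP-D3(BJ)/def2-SVP in the gas phase.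

Where do the two sides of the step lie against each other? On the optimised minima, the step has a reaction energy of -5.8 kcal/mol between the separate, relaxed molecules of the two sides, in electronic energy at B3LYP-D3(BJ)/def2-SVP in the gas phase. The single points, in the same order, begin with a reaction energy of -12.2 kcal/mol between the separate, relaxed molecules of the two sides, in electronic energy at B3LYP/def2-SVP//B3LYP-D3(BJ)/def2-SVP in the gas phase. Next comes a reaction energy of -3.4 kcal/mol between the separate, relaxed molecules of the two sides, in electronic energy at PBE0-D3(BJ)/def2-TZVP//B3LYP-D3(BJ)/def2-SVP in the gas phase. Then comes a reaction energy of -7.3 kcal/mol between the separate, relaxed molecules of the two sides, in electronic energy at ωB97X-D/6-311+G(d,p)//B3LYP-D3(BJ)/def2-SVP in the gas phase. The series closes with a reaction energy of -8.5 kcal/mol between the separate, relaxed molecules of the two sides, in electronic energy at ωB97X-D/def2-TZVP//B3LYP-D3(BJ)/def2-SVP in the gas phase.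

How far does each barrier lie from the one at the level of the geometries? Taking the single points in turn, with B3LYP-D3(BJ)/def2-SVP as the reference, B3LYP/def2-SVP//B3LYP-D3(BJ)/def2-SVP moves the barrier, counted from the reactant at its lowest located minimum, by no more than 0.2 kcal/mol, which counts as about the same, in electronic energy in the gas phase. For the next single point, with B3LYP-D3(BJ)/def2-SVP as the reference, PBE0-D3(BJ)/def2-TZVP//B3LYP-D3(BJ)/def2-SVP gives a barrier, counted from the reactant at its lowest located minimum, that is 3.6 kcal/mol higher, in electronic energy in the gas phase. Turning to the pair that shares a functional, with B3LYP-D3(BJ)/def2-SVP as the reference, ωB97X-D/6-311+G(d,p)//B3LYP-D3(BJ)/def2-SVP gives a barrier, counted from the reactant at its lowest located minimum, that is 4.5 kcal/mol higher, in electronic energy in the gas phase. For its second basis set, with B3LYP-D3(BJ)/def2-SVP as the reference, ωB97X-D/def2-TZVP//B3LYP-D3(BJ)/def2-SVP gives a barrier, counted from the reactant at its lowest located minimum, that is 5.2 kcal/mol higher, in electronic energy in the gas phase.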